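The forecaster's first look fell on `O=S(=O)(c1ccccc1)[CH:3]=[N+:7]=[N-:8].C/[CH:9]=[CH:2]\C=O>>C[C@H:9]1[C@H:3](S(=O)(=O)c2ccccc2)[N:7]=[N:8][C@H:2]1C=O`. The forecaster reasoned that C3 would be the nucleophilic end of the dipole and that the electrophilic end of the alkene would be C9, the carbon beta to the aldehyde group.

The step drawn here, read from left to right, is a 1,3-dipolar cycloaddition of a diazo compound to an alkene. Partner A is `[N-:8]=[N+:7]=[CH:3]S(=O)(=O)c1ccccc1`, which bears C3, N7 and N8, and partner B is `C/[CH:9]=[CH:2]\C=O`, which bears C2 and C9.

What can be read off the drawing alone? In the product C3-C9 and N8-C2 are new bonds, while C3-N7 drops to a single bond and C9-C2 drops to a single bond. The drawn product is a ring of five atoms with a nitrogen-nitrogen double bond. The phenylsulfonyl group stands on C3, the methyl group on C9 and the aldehyde group on C2.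

From the two ends it had picked, the forecaster argued that C3-C9 would be the shorter forming bond at the saddle point. N8-C2 should stay long, since it was expected to join a weakly nucleophilic terminal nitrogen to the alpha carbon. The barrier came next. The forecaster reasoned that the phenylsulfonyl group would make the dipole a poorer nucleophile and push the barrier up. The methyl group on C9 should slightly deactivate that carbon and push the barrier up further. The forecaster judged that the s-cis aldehyde group would add a small cost through repulsion with the approaching nitrogen. Bringing two molecules together should add an entropy cost to the free energy. The reaction should be strongly exergonic, and the forecaster inferred from that an early transition state with both forming bonds still long.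

What has to be known now is how long those two bonds are, where the saddle point sits and how high the barrier stands. Before any of that comes a plainer question: does the path pause anywhere on its way? The path runs in one stage.

So there is one saddle point to examine, and the lengths come before anything else. For C3-C9 the optimised structure has a C3-C9 distance of 2.14 Å at the transition state, and the forecast of 2.20 Å for C3-C9 is 0.06 Å longer than the calculated value and counts as a hit. The second forming bond stands at an N8-C2 distance of 2.39 Å. The forecast of 2.60 Å for N8-C2 is 0.21 Å longer than the calculated value. Where do these two bonds finish? The product end of the path has a C3-C9 distance of 1.54 Å at the product end of the path and an N8-C2 distance of 1.49 Å.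

Distances alone leave open how much bonding is present, and that needs another measure. The bond orders are of Wiberg's kind, in the IAO basis and the charges are IAO charges, at B3LYP-D3(BJ)/def2-SVP. The saddle point carries a bond order of 0.41 for C3-C9 at the transition state and a bond order of 0.24 for N8-C2. What of C3-N7, C9-C2 and N8-N7? The same structure has a bond order of 1.24 for C3-N7, a bond order of 1.45 for C9-C2 and a bond order of 2.31 for N8-N7.

How far along the way do those forming bonds stand? C3-C9 has made 41% of its change in bond order, and N8-C2 has made 25% of its change in bond order. On average the two forming bonds stand at 33% of their change in bond order. Beside this stands a synchronicity of 0.75 at the transition state. The blind forecast that the transition state would be early holds: the saddle point is early.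

Does charge move between the partners at this point, and in which direction? Partner A has given up 0.09 e of charge at the transition state, and partner B has taken up 0.09 e of charge at the transition state. At the atom that starts the charge record, the calculation has -0.50 e on C3 at the reactant end of the path and -0.35 e on C3 at the transition state.

Energies remain, and their terms have to be fixed beforehand. Energies are given in free energy (harmonic, 1 M) at ωB97M-V/def2-TZVP//B3LYP-D3(BJ)/def2-SVP in the gas phase, unless something else is named, and a barrier is counted from the separated molecules. Which pair of frontier orbitals stands closer? The gap from the HOMO of partner A to the LUMO of partner B at B3LYP-D3(BJ)/def2-SVP, 5.1 eV, is larger than the gap from the HOMO of partner B to the LUMO of partner A at B3LYP-D3(BJ)/def2-SVP, 4.4 eV.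

What does it cost to bend each partner into its shape at the saddle point, and which partner pays more? The electronic distortion energy of partner B at B3LYP-D3(BJ)/def2-SVP in the gas phase, 7.6 kcal/mol, is smaller than that of partner A, 18.7 kcal/mol. What comes back from their contact? The 18.7 kcal/mol of electronic energy to distort partner A, the 7.6 kcal/mol of electronic energy to distort partner B and the electronic interaction energy of -20.6 kcal/mol between them add up to the barrier of 5.7 kcal/mol in electronic energy above the separated molecules at B3LYP-D3(BJ)/def2-SVP in the gas phase.

Two free energies are still missing, the balance of the whole step and the height of the pass. The whole step comes out at a -20.3 kcal/mol reaction energy in free energy (harmonic, 1 M) between the separate, relaxed molecules of the two sides at ωB97M-V/def2-TZVP//B3LYP-D3(BJ)/def2-SVP in the gas phase. For the pass, the calculation arrives at a 24.6 kcal/mol barrier in free energy (harmonic, 1 M) above the separated molecules at ωB97M-V/def2-TZVP//B3LYP-D3(BJ)/def2-SVP in the gas phase. The blind forecast of 27.0 kcal/mol for the barrier in free energy (harmonic, 1 M) above the separated molecules at ωB97M-V/def2-TZVP//B3LYP-D3(BJ)/def2-SVP in the gas phase lies 2.4 kcal/mol over the calculated value.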